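A forecaster was shown only the drawn structures, the list of bonds that change, and the level and medium of the calculation; no length, no bond order and no energy was available to it. The step is `C[C@H]1C[N:9]=[C:7]1[O:6][CH3:5]>>C[C@H]1C[N:9]([CH3:5])[C:7]1=[O:6]`. In the reactant `[CH3:5][O:6][C:7]1=[N:9]C[C@@H]1C` a methoxy group stands on C7 of a four-membered ring, and C7 is drawn with a double bond to the ring nitrogen N9. In the product `C[C@H]1C[N:9]([CH3:5])[C:7]1=[O:6]` the methyl carbon C5 stands on N9, and C7 carries a carbonyl oxygen, O6. Between these two pictures C5-O6 breaks and N9-C5 forms. In the drawings N9-C7 drops to a single bond and C7-O6 rises to a double bond. The reacting atoms C5, O6, C7 and N9 form a ring of four atoms at the transition state.

The forecaster reasoned that a saturated carbon shifting over three atoms would need a four-centre arrangement, with the methyl carbon placed between O6 and N9. It reasoned that the angles at O6, C7 and N9 would be pinched and that the overlap on both sides would be poor. The forecaster concluded that the barrier should be high, even though it thought the product to be the more stable side. The forecaster assumed that the burden of the small ring would be present on both sides and should roughly cancel. For the geometry, the forecaster pictured the methyl carbon about equally shared between its two partners. It expected the forming bond to be somewhat longer than the breaking one, because it thought of nitrogen as the larger and less electronegative partner. To the forecaster, the transition state should be central.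

The geometry comes next. The breaking bond can be set against its length on the reactant side, where the calculation gives C5-O6 measuring 1.45 Å in the reactant as the data set optimised it, and the forming bond against N9-C5 measuring 1.44 Å in the product as the data set optimised it. At the saddle point the calculation gives C5-O6 at 2.26 Å and N9-C5 at 2.31 Å at the transition state. Distances are one view of the methyl group there, and bond orders are another; bond orders are Wiberg bond orders in the IAO basis and charges are IAO charges, at B3LYP-D3(BJ)/def2-SVP on the data set's geometries. The calculation gives a C5-O6 bond order of 0.38 at the transition state and an N9-C5 bond order of 0.42. The two bonds of the framework that change only in order show an N9-C7 bond order of 1.52 and a C7-O6 bond order of 1.45. On how far each of the two methyl bonds has come: C5-O6 has made 60% of its change in bond order, and N9-C5 has made 41% of its change in bond order. At the transition state, N9-C5 is less advanced than C5-O6. On average the two forming and breaking bonds stand at 50% of their change in bond order at the transition state. The charges add a further view of the oxygen: the calculation gives a charge of -0.32 e on O6 in the reactant as the data set optimised it and a charge of -0.44 e on O6 at the transition state.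

The energies need a convention: barriers are counted from the reactant as the data set optimised it; unless something else is named they are given in enthalpy, in the gas phase, at B97-D3/def2-mSVP. Bond orders, charges and any energy named at B3LYP-D3(BJ)/def2-SVP are ours, on the geometries of the data set of Grambow, Pattanaik and Green; the energies at B97-D3/def2-mSVP are that set's own; it checked that the motion of the imaginary mode fits the bonds that change, and it reports no path followed down from the saddle point. The data set lists this step in the opposite direction: the side told here as the reactant is the one that it lists as the product, and the barrier told here is counted from the data set's own energies of the saddle point and of that side. For the methyl shift the calculation gives a barrier of 44.1 kcal/mol in enthalpy at B97-D3/def2-mSVP in the gas phase (above the reactant as the data set optimised it). Between the two sides it gives a -27.9 kcal/mol reaction energy in enthalpy at B97-D3/def2-mSVP in the gas phase (between the two sides as the data set optimised them). For the way back it gives a reverse barrier of 71.9 kcal/mol in enthalpy at B97-D3/def2-mSVP in the gas phase (above the product as the data set optimised it).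

The verdicts can now be taken item by item. On the barrier: the blind forecast of 56.0 kcal/mol for the barrier in enthalpy at B97-D3/def2-mSVP in the gas phase (above the reactant as the data set optimised it) was 11.9 kcal/mol too high. On the breaking bond: the blind forecast of 1.95 Å for C5-O6 at the transition state was 0.31 Å too short. On the forming bond: the forecast of 2.05 Å for N9-C5 was 0.26 Å too short. On the position of the saddle point: the blind forecast that the transition state would be central holds: this is a central transition state.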